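Start with what sits on and next to the reacting atoms, and read it from the drawing: `[N-:1]=[N+:8]=[O:9].c1coc(C[C:3]#[CH:4])n1>>c1coc(C[c:3]2[o:9][n:8][n:1][cH:4]2)n1`. As drawn, from left to right, this step is a 1,3-dipolar cycloaddition of nitrous oxide to an alkyne. What does nitrous oxide bring? A chain of three atoms, N1, N8 and O9, joined by two bonds drawn double, with a formal negative charge on the end atom N1 and a formal positive charge on the central atom N8. And the alkyne? C3 and C4 share its triple bond. C4 is the terminal carbon and bears one hydrogen. C3 bears a methylene group, and that methylene links it to an oxazole ring, at the ring carbon between the ring oxygen and the ring nitrogen. Which bonds change? Two bonds form: O9-C3 and N1-C4. C3-C4, drawn triple in the alkyne, is a ring bond in the product, and O9-N8 and N8-N1, drawn double in the chain, are ring bonds there as well. What is new in the product? A five-membered ring, uncharged as drawn, in which C3 now bears O9 as well as its methylene group, and C4 bears N1 as well as its hydrogen. B3LYP-D3(BJ)/def2-SVP for energies, geometries and harmonic frequencies alike, ideal gases at 298.15 K and 1 atm each; in this class two molecules meet at the saddle point, and barriers count from the separated molecules. A free energy of activation holds more than the electronic barrier: the changes in zero-point energy and thermal enthalpy, and the entropy change times minus the temperature. This step's barrier: 22.5 kcal/mol in electronic energy, 33.3 kcal/mol in free energy; the correction is +10.8 kcal/mol. +10.8 kcal/mol is the entropy term by itself: where two molecules moved and turned freely, one unit does so at the saddle point, and the rest has become vibration. Four in five corrections among 119 counted steps of this class fall between +10.5 kcal/mol and +12.3 kcal/mol; the median is +11.0 kcal/mol; the step told here lies inside that range. To estimate a further step of this class, add 11.0 kcal/mol to its electronic barrier and expect to be within 1.3 kcal/mol, as for at least four in five counted steps. 22.5 kcal/mol plus 11.0 kcal/mol makes 33.5 kcal/mol; computed: 33.3 kcal/mol; the gap, 0.2 kcal/mol, lies inside the margin.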